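How much does the barrier of this step depend on the level of theory?

Let us start with what the drawings give us. Formic acid, `[O:1]=[CH:7]O`, has C7 as its carbon, and that atom carries a hydroxyl group, a hydrogen and a double bond to O1. The other molecule, `C=[C:5]=[N:2][CH2:9]N`, has a methylene end doubly bonded to C5. C5 is also doubly bonded to N2, and N2 is singly bonded to C9, which carries an amino group and the hydrogen H9.

Now compare these with the product, `C=[C:5](/[N:2]=[CH:9]\N)[CH:7](O)[OH:1]`. C7-C5 is a new bond. The hydrogen H9 has travelled from C9 to O1: C9-H9 breaks and O1-H9 is a new bond. C5-N2 drops to a single bond, C9-N2 rises to a double bond, and C7-O1 drops to a single bond. So two bonds form and one breaks in the same step. At the saddle point the reacting atoms form a ring of six atoms: C7, C5, N2, C9, H9 and O1.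

The saddle point and the minima on both sides were optimised at B3LYP-D3(BJ)/def2-SVP in gas phase. Each other level here is a single point on those geometries. What does going to each of those levels do to the barrier, and in which direction? And what barrier stands at each level?

For the energies we need a convention: barriers are counted from the separated molecules; unless something else is named they are given in electronic energy, in the gas phase, at B3LYP-D3(BJ)/def2-SVP. Start with the level that keeps the basis set of the geometry's own level. In electronic energy in the gas phase, the change from B3LYP-D3(BJ)/def2-SVP to B3LYP/def2-SVP//B3LYP-D3(BJ)/def2-SVP raises the barrier, counted from the separated molecules, by 6.0 kcal/mol. Now the two remaining levels. In electronic energy in the gas phase, the change from B3LYP-D3(BJ)/def2-SVP to M06-2X/def2-TZVP//B3LYP-D3(BJ)/def2-SVP raises the barrier, counted from the separated molecules, by 8.1 kcal/mol. In electronic energy in the gas phase, the change from B3LYP-D3(BJ)/def2-SVP to ωB97M-V/def2-TZVP//B3LYP-D3(BJ)/def2-SVP raises the barrier, counted from the separated molecules, by 9.9 kcal/mol.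

That leaves the barrier at each level, and here the barrier in electronic energy above the separated molecules in the gas phase, always with the saddle point and the minima on both sides as optimised at B3LYP-D3(BJ)/def2-SVP, comes to 38.6 kcal/mol at B3LYP-D3(BJ)/def2-SVP, 44.6 kcal/mol at B3LYP/def2-SVP, 46.7 kcal/mol at M06-2X/def2-TZVP and 48.6 kcal/mol at ωB97M-V/def2-TZVP.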